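The ring in which the bonds change is the place to start in `N#C[C:6]#[N+:9][O-:7].COC(=O)[C:5](F)=[CH2:3]>>COC(=O)[C@:5]1(F)[C:6](C#N)=[N:9][O:7][CH2:3]1`: at the saddle point the reacting atoms C6, N9, O7, C3 and C5 form a ring of five atoms, and the ester carbonyl group is s-cis to the reacting double bond beside it. Three of those atoms come from `N#C[C:6]#[N+:9][O-:7]`. In this partner C6 carries a cyano group and is triple-bonded to N9, and N9 carries O7. As drawn, N9 bears a formal positive charge and O7 a formal negative one. The other two atoms come from `[CH2:3]=[C:5](F)C(=O)OC`, whose double bond joins C5 to the methylene end, C3. C5 carries the fluorine and the methyl ester group, and C3 carries two hydrogens.

Each partner brings two ends to the ring, and there are two ways to pair them. Which end meets which? The drawn product answers that: C6 meets C5, the carbon with the fluorine and the ester, and O7 meets the methylene carbon C3. C6-C5 forms and O7-C3 forms in the same step. C6-N9 drops to a double bond, and C5-C3 drops to a single bond. The result is `COC(=O)[C@@:5]1(F)[CH2:3][O:7][N:9]=[C:6]1C#N`, a five-membered ring in which O7 stands next to N9. The cyano group stays on C6, and C5 is now a stereocentre that holds the fluorine and the ester. For a chemist planning this ring closure, the next question is how high the step is, and what happens to that figure from one setting of the calculation to another.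

No structure was relaxed in a solvent: each number there rests on single points at the gas-phase geometries and is set against the gas phase; energies are electronic, at B3LYP-D3(BJ)/def2-SVP, the barrier counted from the complex of the two partners; 0.5 kcal/mol or less counts as about the same. The calculation gives this step a barrier of 18.2 kcal/mol in the gas phase. In the conductor-like model acetonitrile raises the barrier by 0.1 kcal/mol and toluene raises it by 0.1 kcal/mol: both count as about the same as in the gas phase. In SMD acetonitrile leaves the barrier unchanged to the tenth of a kcal/mol and toluene raises it by 0.5 kcal/mol: both count as about the same as in the gas phase. For each solvent the two continuum models, the conductor-like one and SMD, give barriers within 0.5 kcal/mol of each other. Charges are IAO charges. The labelled atoms are C6, N9 and O7 of the first partner and C5 and C3 of the fluorinated ester as drawn: C6-C5 and O7-C3 are the new bonds, C6-N9 drops to a double bond, and C5-C3 drops to a single bond. Signs aside, the labelled atoms bear 0.22 e less charge at the transition state than at the reactant end of the path. Take 100 steps computed alike whose labelled atoms bear over 0.10 e less charge, signs aside, at the transition state: acetonitrile in the conductor-like model lowers the barrier in 31 of them, leaves it about the same in 37 and raises it in 32; this step is among the 37 with about the same barrier; in SMD acetonitrile leaves this step's barrier about the same.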